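Groups on and next to the reacting atoms, read off the drawing `COC(=O)C[C:2](=[CH2:1])[CH2:5][N:4]=[N+:7]=[N-:9]>>COC(=O)C[C:2]([CH2:1][N:9]=[N+:7]=[N-:4])=[CH2:5]`: C5 is a methylene carrying the azide through N4, C1 is the methylene end of the alkene, and C2, the alkene carbon between them, carries a further methylene that leads on to the methyl ester. The step drawn here, read from left to right, is a [3,3]-sigmatropic shift of an allylic azide (Winstein rearrangement). The molecules on the two sides of this step are the same, though atoms have changed places: the step is degenerate. Each side is one open-chain molecule: a methyl ester whose chain holds a terminal alkene and, on the allylic carbon, an azide. On the left, C2-C1 is the double bond and C5-C2 a single bond; N4 is the azide nitrogen bonded to carbon, N7 the central nitrogen and N9 the terminal one. The new bond N9-C1 forms between that terminal nitrogen and the alkene end, and N4-C5 breaks. C5-C2 rises to a double bond, and C2-C1 drops to a single bond. On the right, C1 carries the azide through N9, N4 is the terminal nitrogen, and C5 is the methylene end of the alkene. The zero of every barrier is the reactant at its lowest located minimum; nothing was optimised in a solvent model: the gas-phase geometries are kept, and the energy in such a model is computed on them as they are; the barriers told here are electronic energies, all at B3LYP-D3(BJ)/def2-SVP. From the gas phase to a conductor-like polarizable continuum model of toluene this step's barrier goes from 26.3 kcal/mol to 25.7 kcal/mol: the change of medium shifts the barrier by -0.6 kcal/mol. Among the steps counted for the class, 140 in all, the shift of the barrier has -0.9 kcal/mol as its median and -1.4 kcal/mol to -0.4 kcal/mol as the span of eight in ten; this step belongs to those counted and lies within that span. Turning to a further step of this class, take 0.9 kcal/mol off its barrier in the gas phase to estimate the one in the conductor-like model of toluene, plus or minus 0.5 kcal/mol (so far does the span reach from its median); the margin speaks of the shift alone and leaves open whether the continuum model is right; the margin of this class is larger than half of its median shift (0.5 kcal/mol against 0.9 kcal/mol): in eight of ten counted steps the barrier shifts the same way, by -1.4 kcal/mol at one end and -0.4 kcal/mol at the other. Carried out on this step, the rule gives 26.3 kcal/mol less 0.9 kcal/mol, that is 25.4 kcal/mol; in the conductor-like model of toluene the calculation finds 25.7 kcal/mol, and that leaves 0.3 kcal/mol, inside the margin; had nothing been taken off, 0.6 kcal/mol would lie between the two.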